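`CCO[C:2](=O)[CH-:5][N+:3](C)(C)[CH2:9][CH:1]=[CH2:7]`

C7-C5 has to be made and C9-N3 has to be broken in `CCO[C:2](=O)[CH-:5][N+:3](C)(C)[CH2:9][CH:1]=[CH2:7]>>CCO[C:2](=O)[C@H:5]([CH2:7][CH:1]=[CH2:9])[N:3](C)C`.

The step drawn here, read from left to right, is a [2,3]-sigmatropic rearrangement of an allylic sulfonium or ammonium ylide.

What is the molecule on the left? It is an ammonium ylide with two opposite formal charges on neighbouring atoms: N3 bears the positive charge and C5 the negative one. C5 also carries one hydrogen and the ethyl ester group, whose carbonyl carbon is C2. N3 also carries two methyl groups and an allyl group, attached through its methylene carbon C9. C1 is the inner alkene carbon of that group, and C7 is its terminal methylene.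

What is the molecule on the right? It is a neutral ethyl ester with no formal charges. Its C5 carries one hydrogen, the dimethylamino nitrogen N3 and an allyl group attached through C7. C9 is the terminal methylene of this group.

What changes within the three-carbon chain? C1-C9 rises to a double bond, and C7-C1 drops to a single bond.

What is new at C5 as drawn? In the product, C5 bears four different groups and is drawn with a defined configuration.

Electronic energies in the gas phase are used throughout; a reaction energy is the difference between the reactant and the product, each at its lowest located minimum; one set of geometries, optimised at B3LYP-D3(BJ)/def2-SVP, serves both levels.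

At B3LYP-D3(BJ)/def2-SVP this step's reaction energy is -37.3 kcal/mol; at B3LYP-D3(BJ)/def2-TZVP it is -35.8 kcal/mol: the reaction energy shifts by +1.5 kcal/mol.

Over 43 counted steps of this class, the median shift is +5.6 kcal/mol, with eight of ten between +1.6 kcal/mol and +6.2 kcal/mol; this step, one of those counted, lies under that span.

On a further step of the class, the estimate of the reaction energy at B3LYP-D3(BJ)/def2-TZVP is the value at B3LYP-D3(BJ)/def2-SVP plus 5.6 kcal/mol, allowing 4.0 kcal/mol, as far as that span reaches from the median; what the margin covers is the shift's spread among the counted steps, not the error of either level.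

Applied to this step, the rule turns -37.3 kcal/mol into -31.7 kcal/mol (plus 5.6 kcal/mol), where B3LYP-D3(BJ)/def2-TZVP gives -35.8 kcal/mol; the two values lie 4.1 kcal/mol apart, outside the margin.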